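I look at the drawing and nothing else: `CC[O-:2].CC(C)C[S@@+:1](C)[CH3:3]>>CC[O:2][CH3:3].CC(C)C[S:1]C`. O2 carries the negative charge and is bonded to an ethyl group. S1 carries the positive charge and bears three groups: an isobutyl group, a methyl group and the methyl group that holds C3. Apart from S1, C3 has only three hydrogens on it. Two bonds change: O2-C3 forms and C3-S1 breaks. On the right, O2 is neutral and bonded to the ethyl group and C3. S1 is neutral too, and it keeps the isobutyl group and the other methyl group.

As drawn, from left to right, this step is a bimolecular nucleophilic substitution at an onium salt by an anion.

Now the height of the step, from the structures alone. The forecaster reasoned that a methyl carbon is the most open centre for attack from the back. It judged the neutral sulfide an excellent leaving group. It argued that no new charge has to be created on departure. It expected the polar medium to damp the reactivity of the anion somewhat. It reasoned that attraction between anion and cation would still lower the transition state against the separated molecules. For the overall energy, the forecaster reasoned that two opposite charges would vanish into two neutral molecules. It expected a strong carbon-oxygen bond to replace a weak carbon-sulfur bond. It thought solvation of the ions would offset a large part of the driving force, but it still expected a negative reaction energy.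

I need numbers now. Here the level is ωB97M-V/def2-TZVP//B3LYP-D3(BJ)/ma-def2-SVP (with p functions on hydrogen) in a conductor-like polarizable continuum model of acetonitrile, energies are told in electronic energy and a barrier is measured from the separated molecules, save where something else is named; the geometries were optimised in that medium too. I start with the bare saddle point, and the calculation gives a barrier that comes to 7.5 kcal/mol in electronic energy above the separated molecules at ωB97M-V/def2-TZVP//B3LYP-D3(BJ)/ma-def2-SVP (with p functions on hydrogen) in a conductor-like polarizable continuum model of acetonitrile. The blind forecast of 11.0 kcal/mol for the barrier in electronic energy above the separated molecules at ωB97M-V/def2-TZVP//B3LYP-D3(BJ)/ma-def2-SVP (with p functions on hydrogen) in a conductor-like polarizable continuum model of acetonitrile proved 3.5 kcal/mol too high.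

I go on through the kinds of energy, one at a time. Zero-point energy is the vibrational energy that a molecule keeps even in its lowest state. Counting it in, I get a barrier that comes to 7.9 kcal/mol in electronic energy with zero-point energy above the separated molecules at ωB97M-V/def2-TZVP//B3LYP-D3(BJ)/ma-def2-SVP (with p functions on hydrogen) in a conductor-like polarizable continuum model of acetonitrile. Enthalpy is next, and I write down a barrier that comes to 8.1 kcal/mol in enthalpy above the separated molecules at ωB97M-V/def2-TZVP//B3LYP-D3(BJ)/ma-def2-SVP (with p functions on hydrogen) in a conductor-like polarizable continuum model of acetonitrile. Free energy comes after that, and I take the harmonic form: it gives a barrier that comes to 17.5 kcal/mol in free energy (harmonic, 1 atm) above the separated molecules at ωB97M-V/def2-TZVP//B3LYP-D3(BJ)/ma-def2-SVP (with p functions on hydrogen) in a conductor-like polarizable continuum model of acetonitrile. The low modes are the next thing to treat, and Grimme's treatment brings a barrier that comes to 19.1 kcal/mol in free energy (low modes after Grimme, 1 atm) above the separated molecules at ωB97M-V/def2-TZVP//B3LYP-D3(BJ)/ma-def2-SVP (with p functions on hydrogen) in a conductor-like polarizable continuum model of acetonitrile. The standard state is the last choice. Back with harmonic modes, I note a barrier that comes to 15.6 kcal/mol in free energy (harmonic, 1 M) above the separated molecules at ωB97M-V/def2-TZVP//B3LYP-D3(BJ)/ma-def2-SVP (with p functions on hydrogen) in a conductor-like polarizable continuum model of acetonitrile. With Grimme's low modes again, I note a barrier that comes to 17.2 kcal/mol in free energy (low modes after Grimme, 1 M) above the separated molecules at ωB97M-V/def2-TZVP//B3LYP-D3(BJ)/ma-def2-SVP (with p functions on hydrogen) in a conductor-like polarizable continuum model of acetonitrile.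

I check the same comparison at the level of the geometries. At B3LYP-D3(BJ)/ma-def2-SVP (with p functions on hydrogen) in a conductor-like polarizable continuum model of acetonitrile, electronic energy with zero-point energy in place of electronic energy moves the barrier, counted from the separated molecules, by 0.4 kcal/mol: the two values count as about the same. At B3LYP-D3(BJ)/ma-def2-SVP (with p functions on hydrogen) in a conductor-like polarizable continuum model of acetonitrile, free energy (harmonic, 1 M) in place of electronic energy raises the barrier, counted from the separated molecules, by 8.1 kcal/mol.

Now I keep the geometries and swap the functional. The barrier in electronic energy above the separated molecules in a conductor-like polarizable continuum model of acetonitrile, always with the saddle point and the minima on both sides as optimised at B3LYP-D3(BJ)/ma-def2-SVP (with p functions on hydrogen), comes to 6.1 kcal/mol at B3LYP-D3(BJ)/ma-def2-SVP (with p functions on hydrogen), 7.7 kcal/mol at M06-2X/def2-TZVP, 8.5 kcal/mol at ωB97X-D/def2-TZVP and 7.5 kcal/mol at ωB97M-V/def2-TZVP.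

That leaves where the step leads. The step has a reaction energy of -34.0 kcal/mol in electronic energy between the minima at the two ends of the path at ωB97M-V/def2-TZVP//B3LYP-D3(BJ)/ma-def2-SVP (with p functions on hydrogen) in a conductor-like polarizable continuum model of acetonitrile. I also note a reaction energy of -34.1 kcal/mol in electronic energy between the minima at the two ends of the path at B3LYP-D3(BJ)/ma-def2-SVP (with p functions on hydrogen) in a conductor-like polarizable continuum model of acetonitrile. I finish with a reaction energy of -44.6 kcal/mol in electronic energy between the separate, relaxed molecules of the two sides at ωB97M-V/def2-TZVP//B3LYP-D3(BJ)/ma-def2-SVP (with p functions on hydrogen) in a conductor-like polarizable continuum model of acetonitrile. The blind forecast of -45.0 kcal/mol for the reaction energy in electronic energy between the separate, relaxed molecules of the two sides at ωB97M-V/def2-TZVP//B3LYP-D3(BJ)/ma-def2-SVP (with p functions on hydrogen) in a conductor-like polarizable continuum model of acetonitrile proved 0.4 kcal/mol too low, which counts as a hit.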